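`[H]/N=[N:5]/[CH:4](C)C.N[CH:9]=[O:2]`

Let us start at the board with what the drawing gives us. C4 carries two methyl groups and a hydrogen and is bonded to N5, and N5 is double-bonded to a nitrogen that bears a hydrogen. In the other molecule, C9 carries an amino group and a hydrogen and is double-bonded to O2. The reaction as drawn is `[H]/N=[N:5]/[CH:4](C)C.N[CH:9]=[O:2]>>[H]/N=[N:5]\[CH:9](N)[O:2][CH:4](C)C`. Reading the two sides, we see the carbon with the two methyl groups move from nitrogen to oxygen. So N5-C9 forms, C4-O2 forms, C4-N5 breaks, and C9-O2 drops to a single bond, all in the same step.

In the calculation, C4, N5, C9 and O2 form a ring of four atoms at the saddle point. That saddle point and the minima on both sides were optimised at B3LYP-D3(BJ)/def2-SVP, and the two other levels we look at today are single points on those geometries. How high does this saddle point stand above the two separated molecules? And what does each of the other levels do to that barrier? Unless something else is named, an energy here is an electronic energy at B3LYP-D3(BJ)/def2-SVP in the gas phase, and a barrier is counted from the separated molecules.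

We take the two other levels in turn, and the shifts go on the board ahead of the barriers. Going from B3LYP-D3(BJ)/def2-SVP to M06-2X/def2-TZVP//B3LYP-D3(BJ)/def2-SVP, in electronic energy in the gas phase, raises the barrier, counted from the separated molecules, by 9.8 kcal/mol. For the remaining level, going from B3LYP-D3(BJ)/def2-SVP to ωB97M-V/def2-TZVP//B3LYP-D3(BJ)/def2-SVP, in electronic energy in the gas phase, raises the barrier, counted from the separated molecules, by 7.8 kcal/mol. Now we write up the barriers themselves, in the same order of levels, with the geometry's own level at the head of the list. On the geometries optimised at B3LYP-D3(BJ)/def2-SVP, the saddle point's and those of the minima on both sides, the barrier in electronic energy above the separated molecules in the gas phase comes to 60.7 kcal/mol at B3LYP-D3(BJ)/def2-SVP, 70.5 kcal/mol at M06-2X/def2-TZVP and 68.6 kcal/mol at ωB97M-V/def2-TZVP.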